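A: Start with the groups beside the moving bond. In `Cc1on[c:5]([NH:6][C:8](=[O:1])[C:2](c2cn(Cc3ccc(Cl)cc3)c3ccccc23)=[O:7])[cH:3]1`, compound P, N6 carries H6 and C5 of an isoxazole ring, and the far end of that ring bears a methyl. C8 carries O1 and C2, a ketone carbon bearing O7 and an indole.

B: In `Cc1c(C(=O)O)cc[c:11](C)[c:14]1[NH:9][C:13](=[O:10])[c:15]1cc(-c2cccc(CO)c2)cc[c:12]1C`, compound Q, N9 carries H9 and C14 of a benzene ring, with a methyl on the carbon at each side of C14. C13 carries O10 and C15 of a second benzene ring, and the neighbouring C12 bears a methyl.

A: Each shows a rotation around the carbon-nitrogen bond in an N-aryl amide. The shared core is a carbonyl carbon, a nitrogen with its hydrogen, and an aromatic ring on that nitrogen. The flanks differ: a ketone beside C8 against a benzene ring beside C13, and a ring hydrogen on C3 next to C5 against methyl groups next to C14.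

B: Where do the numbers come from?

A: The neural network potential OrbMol v2 gave both geometries and energies. Take compound P first. The side of O1 of compound P is held by C5 at the outset and by H6 at the finish. At the top the dihedral angle O1-C8-N6-H6 of compound P comes to 70°; it is about 180° at the outset and about 10° at the finish. The dihedral angle O1-C8-N6-C5 of compound P reads -58° at the top, against about 0° at the outset and about -170° at the finish. At the top C5 and H6 of compound P straddle the carbonyl plane and lean toward O1. At the top C8-N6 of compound P comes to 1.44 Å; it is 1.35 Å at the outset and 1.36 Å at the finish.

B: What does the nitrogen do?

A: The total of the bond angles around N6 of compound P is 360° at the outset, about 340° at the top and 360° at the finish. C5-N6 of compound P turns as well on the way. At the top the tilt about C5-N6, counted from flat, of compound P comes to about 50°; it is about 0° at the outset and about 25° at the finish. A turn about C8-C2 of compound P comes with the motion. The departure from flat about C8-C2 of compound P goes from about 0° at the outset to about 40° at the top and to about 45° at the finish. C8-C2 of compound P is 1.55 Å at the outset, 1.54 Å at the top and 1.54 Å at the finish.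

B: H6 and O7 are linked through N6, C8 and C2. How far apart do they sit?

A: The contact H6···O7 of compound P reads 3.6 Å at the top, against 2.1 Å at the outset and 3.8 Å at the finish.

B: And the energy?

A: Barriers count from the starting minimum, in gas-phase electronic energy. The motion demands a climb of 23.8 kcal/mol to the saddle point for compound P. One starting conformer of each molecule was followed. The step of compound P ends 8.1 kcal/mol above its start, which gives a barrier of 15.7 kcal/mol for the way back of compound P.

B: What stands behind those energies?

A: The potential aims to copy ωB97M-V in def2-TZVPD. Now compound Q. The side of O10 of compound Q is held by C14 at the outset and by H9 at the finish. The dihedral angle O10-C13-N9-H9 of compound Q is about 165° at the outset, 53° at the top and about -10° at the finish. The dihedral angle O10-C13-N9-C14 of compound Q is about 0° at the outset, -66° at the top and about -175° at the finish. At the top both groups on N9 of compound Q lean toward O10, one on each face of the carbonyl plane. C13-N9 of compound Q goes from 1.37 Å at the outset to 1.46 Å at the top and to 1.37 Å at the finish.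

B: And its nitrogen?

A: The angle sum at N9 of compound Q reads about 325° at the top, against 358° at the outset and 359° at the finish. The tilt about N9-C14, counted from flat, of compound Q reads about 80° at the top, against about 65° at the outset and about 60° at the finish. The group joined through C15-C13 of compound Q turns as well. The twist about C15-C13 (zero when flat) of compound Q is about 40° at the outset, about 25° at the top and about 55° at the finish. Here the path crosses a 15.2 kcal/mol barrier for compound Q. Counted from the start, the final form of compound Q is 2.5 kcal/mol higher, and that leaves a barrier of 12.7 kcal/mol for the way back of compound Q.

B: How many crossings were traced for each?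

A: Each molecule has one computed saddle point here, and others may exist.

B: Which climb is the higher?

A: Set them side by side. Compound Q passes over a barrier 8.6 kcal/mol lower than that of compound P.

B: Keep both drawings in view. These are different molecules, so a gap in barrier need not come from the axis alone.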